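`C[C:7]#[N+:4][S-:6].C[C:2](c1cccs1)=[O:1]`

C7-C2 and S6-O1 are the two bonds that have to be made in `C[C:7]#[N+:4][S-:6].C[C:2](c1cccs1)=[O:1]>>C[C:7]1=[N:4][S:6][O:1][C@@:2]1(C)c1cccs1`. Nothing has to break outright: C7-N4, a triple bond as drawn, is a double bond in the product, and C2-O1, a double bond as drawn, is a single bond there. As drawn, from left to right, this step is a 1,3-dipolar cycloaddition of a nitrile sulfide to a carbonyl group. This way round is one of two ways in which these two partners could add; calculation alone does not settle which way such partners take in an experiment. Partner A is `C[C:7]#[N+:4][S-:6]`, which bears N4, S6 and C7, and partner B is `C[C:2](=[O:1])c1cccs1`, which bears O1 and C2.

Reading the drawing the way I read any planned coupling, I look at what sits on the reacting atoms. C7 carries a methyl group and its triple bond to N4. N4 bears a formal positive charge and S6, at the end of the chain, a formal negative one. C2 carries a methyl group and the thiophene ring, and O1 is bonded to C2 alone. The product has a new five-membered ring, and the thiophene ring comes through as drawn.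

Three questions matter to me now. How far has each new bond come at the transition state? Which partner hands electrons to which? And what does the whole thing cost?

The optimised transition state has 1.97 Å for C7-C2 and 2.34 Å for S6-O1 at the transition state. The path ends with C7-C2 measuring 1.55 Å at the product end of the path and S6-O1 measuring 1.73 Å. The charges are IAO charges and the bond orders are of Wiberg's kind, in the IAO basis. On that count the transition state has C7-C2 with a bond order of 0.45 at the transition state and S6-O1 with a bond order of 0.32. The bonds already present in the partners show C7-N4 with a bond order of 2.01 and C2-O1 with a bond order of 1.42. C7-C2 has covered 49% of the way to its product bond order, and S6-O1 has covered 38% of the way to its product bond order. This is a central transition state, and along the path the bonds change in one stage.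

Now the electrons. Partner A has given up 0.24 e of charge at the transition state, and partner B has taken up 0.24 e of charge at the transition state. The sulfur end of partner A carries a charge of -0.16 e on S6 at the reactant end of the path and a charge of 0.27 e on S6 at the transition state.

What I care about next is energy. Unless the sentence names something else, read every energy as electronic energy at B3LYP-D3(BJ)/def2-SVP in the gas phase and every barrier as measured from the complex of the two partners. Setting the frontier orbitals of the two partners side by side, the gap from the HOMO of partner B to the LUMO of partner A, 6.7 eV, is larger than the gap from the HOMO of partner A to the LUMO of partner B, 3.9 eV. How high is the barrier? The calculation comes out with a barrier that comes to 27.2 kcal/mol in electronic energy above the complex of the two partners at B3LYP-D3(BJ)/def2-SVP in the gas phase. What does it take to bend each partner into shape? Partner A needs 25.9 kcal/mol of electronic energy to distort partner A into its transition-state shape at B3LYP-D3(BJ)/def2-SVP in the gas phase. Partner B needs 15.8 kcal/mol of electronic energy to distort partner B into its transition-state shape at B3LYP-D3(BJ)/def2-SVP in the gas phase. Once bent, the two partners meet with an electronic interaction energy of -23.5 kcal/mol between the two distorted partners at the transition state at B3LYP-D3(BJ)/def2-SVP in the gas phase. Where does the step end? The computed path closes on a reaction energy that comes to 1.6 kcal/mol in electronic energy between the minima at the two ends of the path at B3LYP-D3(BJ)/def2-SVP in the gas phase. B3LYP-D3(BJ)/def2-SVP puts this step's reaction energy too high: on the same geometries ωB97M-V/def2-TZVP gives -11.7 kcal/mol. In electronic energy the step is therefore downhill, not uphill.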